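`N#C[C:7]([CH:1]=[CH2:9])=[CH2:4].C[C:6](c1ccccc1)=[S:2]>>C[C@:6]1(c2ccccc2)[CH2:4][C:7](C#N)=[CH:1][CH2:9][S:2]1`

`CO[C:7]([CH:1]=[CH2:9])=[CH2:4].C[C:6](c1ccccc1)=[S:2]>>CO[C:7]1=[CH:1][CH2:9][S:2][C@:6](C)(c2ccccc2)[CH2:4]1`

Read from left to right, both reactions drawn here are of one class: each is a hetero-Diels-Alder reaction of a diene with a thiocarbonyl compound.

The one change between the two structures is the group on C7: a cyano group in the cyano member, a methoxy group in the methoxy member. In both members the diene is a chain of four carbons, with C4 doubly bonded to C7, C7 singly bonded to C1, and C1 doubly bonded to C9. C4 and C9 are its two methylene ends, and C1 carries one hydrogen. The partner is the same thioketone in both reactions: C6 is doubly bonded to S2 and also carries a methyl group and a phenyl ring. Two bonds form, C4-C6 and C9-S2, and no link between two atoms is lost. C6-S2, C4-C7 and C1-C9 each drop to a single bond, and C7-C1 rises to a double bond. The changed group sits on an inner carbon of the diene. C7 takes part in neither new bond, but it is directly attached to C4, one end of the new C4-C6 bond. Each product is a six-membered ring made up of S2, C9, C1, C7, C4 and C6, with the changed group on C7, a carbon of the ring double bond. In both products, C6 is a stereocentre that bears the methyl group, the phenyl ring, C4 and S2.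

A barrier means, for both members, the height above the separated molecules; all barriers here come from one level, B3LYP-D3(BJ)/def2-SVP, in the gas phase; both kinds of energy are computed on one set of geometries, optimised at B3LYP-D3(BJ)/def2-SVP, with the harmonic frequencies from there; which barrier is the lower is said only for gaps over 1.0 kcal/mol; a zero-point-corrected energy holds the electronic energy and the zero-point energy of the harmonic vibrations.

For the cyano member the barrier in electronic energy is 6.2 kcal/mol, for the methoxy member it is 4.5 kcal/mol: the methoxy member has the lower barrier, by 1.7 kcal/mol.

The cyano member comes to a barrier of 7.4 kcal/mol in the zero-point-corrected energy, the methoxy member to one of 6.0 kcal/mol: the methoxy member has the lower barrier, by 1.4 kcal/mol.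

Between electronic energy and the zero-point-corrected energy the two barriers move by +1.2 kcal/mol (the cyano member) and +1.5 kcal/mol (the methoxy member): the gap (the methoxy member's barrier less the cyano member's) goes from -1.7 kcal/mol to -1.4 kcal/mol and so moves by 0.3 kcal/mol.

Among 80 counted pairs that 107 reactions of the class form, by size, the median move is 1.3 kcal/mol for a barrier and 0.1 kcal/mol for a gap, and eight gaps of ten move by 0.3 kcal/mol or less; of the 57 pairs with a called gap in electronic energy the order is the same in the zero-point-corrected energy for 57, the other way round for none and too close to call for none; this pair is among those counted.

If a further pair of this class is in question, the gap in the zero-point-corrected energy is estimated as the gap in electronic energy, plus or minus 0.3 kcal/mol in eight cases of ten; the barriers themselves move at least twice as far: 1.3 kcal/mol in the median against 0.1 kcal/mol; the 0.3 kcal/mol comes from the spread of the gaps' moves and says nothing of the error of the harmonic treatment.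

For this pair the gap's move is 0.3 kcal/mol: within the 0.3 kcal/mol that covers eight cases of ten; and the order stands: the lower barrier is the methoxy member's in electronic energy and in the zero-point-corrected energy.

How often such an estimate holds was counted on some computed cases of the class; for further cases it may hold less often.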